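`C[C:5]1=[CH:7][C:3](=O)[CH:2](C)O1`

Student: How high is the barrier for turning this ring ketone into the ketene, and what do the other levels of theory make of the same saddle point?

Tutor: Begin with the bonds. C2-C5 forms and C2-C3 breaks; these are the two changes that the drawn structures demand. The reactant is `C[C:5]1=[CH:7][C:3](=O)[CH:2](C)O1`, a ring of five atoms in which the oxygen joins C2 and C5, while C3 carries the carbonyl oxygen and C7 lies between C3 and C5. In the product `C[C:5]1([CH:7]=[C:3]=O)O[CH:2]1C` the atom C2 has let go of C3 and is attached to C5, so that C2, C5 and the ring oxygen make a ring of three atoms. C5-C7 drops to a single bond. C3-C7 rises to a double bond, and with its oxygen C3 now ends a ketene chain hanging from C5. At the saddle point the reacting atoms C2, C3, C7 and C5 form a ring of four atoms.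

What does this migration of C2 cost? What does the number become when the same structures are handed to another level? Before any energy, the convention: the level is B3LYP-D3(BJ)/def2-SVP in the gas phase and the energies are given in electronic energy, unless something else is named; a barrier is counted from the minimum at the reactant end of the path.

Now the barriers, taken one level after another on the structures that were optimised once. In the calculation, keeping the structures of the saddle point and of the minima on both sides as B3LYP-D3(BJ)/def2-SVP gave them, the barrier in electronic energy above the minimum at the reactant end of the path in the gas phase is 85.4 kcal/mol at B3LYP-D3(BJ)/def2-SVP, 85.6 kcal/mol at B3LYP/def2-SVP, 84.6 kcal/mol at M06-2X/def2-TZVP and 85.6 kcal/mol at ωB97M-V/def2-TZVP.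

The reaction energies are a separate matter. For the geometry's own level the result is a reaction energy in electronic energy between the minima at the two ends of the path at B3LYP-D3(BJ)/def2-SVP in the gas phase that comes to 40.1 kcal/mol. With the dispersion term left out one obtains a reaction energy in electronic energy between the minima at the two ends of the path at B3LYP/def2-SVP//B3LYP-D3(BJ)/def2-SVP in the gas phase that comes to 39.8 kcal/mol. The next level yields a reaction energy in electronic energy between the minima at the two ends of the path at M06-2X/def2-TZVP//B3LYP-D3(BJ)/def2-SVP in the gas phase that comes to 35.3 kcal/mol. For the remaining level there is a reaction energy in electronic energy between the minima at the two ends of the path at ωB97M-V/def2-TZVP//B3LYP-D3(BJ)/def2-SVP in the gas phase that comes to 37.2 kcal/mol.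

Then the shifts of the barrier, in the same order. As for the dispersion term, at B3LYP-D3(BJ)/def2-SVP, in electronic energy, the D3(BJ) dispersion term moves the barrier, counted from the minimum at the reactant end of the path, by 0.3 kcal/mol, which counts as about the same. Next, set against B3LYP-D3(BJ)/def2-SVP, M06-2X/def2-TZVP//B3LYP-D3(BJ)/def2-SVP moves the barrier, counted from the minimum at the reactant end of the path, by 0.8 kcal/mol, which counts as about the same, both in electronic energy in the gas phase. Finally, set against B3LYP-D3(BJ)/def2-SVP, ωB97M-V/def2-TZVP//B3LYP-D3(BJ)/def2-SVP moves the barrier, counted from the minimum at the reactant end of the path, by 0.2 kcal/mol, which counts as about the same, both in electronic energy in the gas phase.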